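Question: for the ring-closing addition `CC[N+:9](=[CH2:5])[O-:2].NC(=O)[CH:3]=[CH2:7]>>CC[N:9]1[CH2:5][CH2:7][C@H:3](C(N)=O)[O:2]1`, how high is the barrier, how long are the two forming bonds at the saddle point, and where on the path does that saddle point lie?

On seeing the structures, the forecaster thought of a cycloaddition of a three-atom unit onto an alkene that carries an amide group. As drawn, O2, N9 and C5 sit in a row in one molecule, with a formal positive charge on N9 and a formal negative charge on O2. C3 and C7 are the two alkene carbons of the other molecule, and C3 bears the amide group. C5-C7 forms and O2-C3 forms, and the product is a five-membered ring that holds one nitrogen and one oxygen side by side.

The forecaster reasoned that the amide group should pull electron density out of the alkene. It reasoned that this pull would bring the filled orbital of the three-atom unit and the empty orbital of the alkene closer in energy. The forecaster judged that barriers of this family should be moderate in the gas phase, and that this case should stand near the bottom of the usual range. For the geometry, the forecaster expected the carbon-carbon contact to be partly made at the saddle point, and it expected the carbon-oxygen contact to be the longer of the two. The forecaster argued that the main orbital interaction should run through the two unsubstituted carbon ends, while the substituted C3 and the oxygen terminus should make the other contact the slower one to develop. Since the reaction should release much energy, and since both contacts were expected to stand well above their final lengths, the forecaster concluded that the saddle point would lie on the reactant side of the path.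

Now the calculation, beginning with names: partner A is `[CH2:5]=[N+:9]([O-:2])CC`, which bears O2, C5 and N9, and partner B is `[CH2:7]=[CH:3]C(N)=O`, which bears C3 and C7. The reacting atoms form a ring of five atoms in the exo arrangement, with the amide carbonyl group s-cis to the reacting double bond beside it, and the path runs in one stage. The optimised saddle point has a single imaginary frequency of 399i cm-1.

The geometry comes next. The carbon-carbon contact appears as C5-C7 at 2.06 Å at the transition state, to be set beside C5-C7 at 1.53 Å at the product end of the path. The blind forecast of 2.20 Å for C5-C7 at the transition state came out 0.14 Å too long, which counts as a hit. For the contact to oxygen the optimised structure has O2-C3 at 2.25 Å, against O2-C3 at 1.44 Å at the product end of the path. On this second distance, the blind forecast of 2.35 Å for O2-C3 at the transition state came out 0.10 Å too long, which counts as a hit.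

How far have the bonds come? A word on terms: by bond order is meant the Wiberg bond order in the IAO basis, by charge the IAO charge, at B3LYP-D3(BJ)/def2-SVP. In the computed structure C5-C7 has made 45% of its change in bond order at the transition state, and O2-C3 has made 29% of its change in bond order. Over both contacts, the two forming bonds have made 37% of their change in bond order on average. The three bonds inside the partners are also on the move, with a bond order of 1.33 for C5-N9, a bond order of 1.49 for C7-C3 and a bond order of 1.24 for N9-O2. As to the place of the saddle point on the path, the blind forecast that the transition state would be early holds: the transition state is early.

The energies remain, and they need a convention: barriers are counted from the separated molecules; unless something else is named they are given in electronic energy, in the gas phase, at ωB97M-V/def2-TZVP//B3LYP-D3(BJ)/def2-SVP. The orbitals of the two partners are set out by one comparison: the gap from the HOMO of partner A to the LUMO of partner B at B3LYP-D3(BJ)/def2-SVP, 5.0 eV, is smaller than the gap from the HOMO of partner B to the LUMO of partner A at B3LYP-D3(BJ)/def2-SVP, 6.3 eV. Bringing the partners into their saddle-point shapes has a price, and the electronic distortion energy of partner A at B3LYP-D3(BJ)/def2-SVP in the gas phase, 15.3 kcal/mol, is larger than that of partner B, 8.0 kcal/mol. Against that price stands an electronic interaction energy of -21.3 kcal/mol between the two distorted partners at the transition state at B3LYP-D3(BJ)/def2-SVP in the gas phase. At the level of the geometry the calculation gives a barrier in electronic energy above the separated molecules at B3LYP-D3(BJ)/def2-SVP in the gas phase that comes to 1.9 kcal/mol. The whole change from reactants to ring comes with a -37.3 kcal/mol reaction energy in electronic energy between the separate, relaxed molecules of the two sides at ωB97M-V/def2-TZVP//B3LYP-D3(BJ)/def2-SVP in the gas phase. The refined single points yield a barrier in electronic energy above the separated molecules at ωB97M-V/def2-TZVP//B3LYP-D3(BJ)/def2-SVP in the gas phase that comes to 7.4 kcal/mol. Regarding this height, the blind forecast of 13.0 kcal/mol for the barrier in electronic energy above the separated molecules at ωB97M-V/def2-TZVP//B3LYP-D3(BJ)/def2-SVP in the gas phase came out 5.6 kcal/mol too high.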